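Which bonds change in `CO[B:9](OC)[CH2:1][C:7]#[C:5]CC#N.C[CH:8]=[O:4]>>CO[B:9](OC)[O:4][C@@H:8](C)[C:5](CC#N)=[C:7]=[CH2:1]`, and what does this step come to when it is worked through?

The ring in which the bonds change has six atoms: B9, C1, C7, C5, C8 and O4, in that order around it. As drawn, from left to right, this step is a propargylboration of an aldehyde, in which the far end of the triple bond takes the carbonyl carbon over a ring of six.

Let us take the left side one molecule at a time. One is a boronic ester: B9 carries two methoxy groups and the methylene carbon C1, and C1 is joined to C7, one end of the triple bond. C5, at the other end of that bond, carries a cyanomethyl group. The second molecule is acetaldehyde, with C8 as its carbonyl carbon and O4 as its oxygen; C8 carries a methyl group and a hydrogen.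

Now the right side, where a single molecule stands. It is an allene with C1, C7 and C5 as its three carbons, and its B9 carries three oxygens, O4 among them. Two bonds are new here: C5-C8 forms, and B9-O4 forms. One bond is gone: C1-B9 breaks. C7-C1 rises to a double bond, O4-C8 drops to a single bond, and C5-C7, a triple bond on the left, is a double bond on the right. C8 is drawn as a stereocentre on this side, with one configuration given.

The geometries, the harmonic frequencies and the energies all come from one level, B3LYP-D3(BJ)/def2-SVP in the gas phase; in this class two molecules become one; for both reaction energies the reactant side's energy is taken off the product side's: a difference between the separate, relaxed molecules of the two sides; free energies are for ideal gases at 298.15 K, each species at 1 atm. This step has an electronic reaction energy of -48.2 kcal/mol; in free energy it stands at -31.6 kcal/mol: a correction of +16.6 kcal/mol. Two molecules end as one, so free motion has turned into vibration: the entropy term alone comes to +13.8 kcal/mol; zero-point energy and thermal enthalpy make up the other +2.8 kcal/mol of the correction. Across all classes, over 22,021 computed steps in which two molecules become one (none larger than 28 non-hydrogen atoms), the median of the corrections is +18.1 kcal/mol and four in five fall between +16.1 kcal/mol and +19.7 kcal/mol; where no class is known, add 18.1 kcal/mol to the electronic reaction energy and keep a margin of 2.0 kcal/mol. That margin comes from the classes counted, most of them cycloadditions, and does not hold for every class: many steps that join two molecules add only about 15 kcal/mol. +15.9 kcal/mol is the median correction of 34 counted steps of this one class; four in five of them lie from +14.8 kcal/mol to +16.7 kcal/mol; this step lies inside that range. The reaction energy in free energy of a further step of this class is estimated by its electronic reaction energy plus 15.9 kcal/mol, the margin being 1.1 kcal/mol, as far as that range reaches from the median; such a margin covers the correction alone and says nothing of how accurate either reaction energy is. On this step, by the count of molecules alone, -48.2 kcal/mol plus 18.1 kcal/mol gives -30.1 kcal/mol, 1.5 kcal/mol from the computed -31.6 kcal/mol: inside the count's margin of 2.0 kcal/mol. By the class's median, -48.2 kcal/mol plus 15.9 kcal/mol, the estimate for this step is -32.3 kcal/mol: a gap of 0.7 kcal/mol to the computed -31.6 kcal/mol, inside the class's margin of 1.1 kcal/mol; on this step the class's rule is the closer of the two.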